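Before any number is trusted, what do the drawn structures alone say? The reactant `N[C:5](=O)[N+:2]([C:3](=[CH2:9])[CH2-:4])=[CH2:8]` has a positively charged nitrogen, N2, that carries three carbon groups: the methylene C8 by a double bond, the carbonyl carbon C5 of a primary amide group, and C3. C3 in turn holds the methylene C9 by a double bond and the methylene C4, which bears the negative charge. The charged carbon C4 and the carbonyl carbon C5 are thus linked through C3 and N2. In the product `N[C:5](=O)[CH2:4][C:3](=[CH2:9])[N:2]=[CH2:8]` both formal charges are gone, and the amide group sits on C4. Two bonds as drawn must change: C4-C5 forms and C5-N2 breaks. The amide group moves from nitrogen to carbon in the same step. At the saddle point the reacting atoms C4, C3, N2 and C5 form a ring of four atoms.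

What must be fixed before a height can be quoted for this shift? The convention comes in here: barriers are counted from the minimum at the reactant end of the path; unless something else is named they are given in electronic energy, in the gas phase, at B3LYP-D3(BJ)/def2-SVP. How high is the saddle point at the level that found the geometries? The calculation gives a barrier of 17.0 kcal/mol in electronic energy above the minimum at the reactant end of the path at B3LYP-D3(BJ)/def2-SVP in the gas phase. And where does the path end? The calculation gives a reaction energy of -46.4 kcal/mol in electronic energy between the minima at the two ends of the path at B3LYP-D3(BJ)/def2-SVP in the gas phase.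

A sceptic now asks how much of this belongs to the molecule and how much to the level. What does a second functional give? The calculation gives a barrier of 15.1 kcal/mol in electronic energy above the minimum at the reactant end of the path at M06-2X/def2-TZVP//B3LYP-D3(BJ)/def2-SVP in the gas phase. As for the shift, going from B3LYP-D3(BJ)/def2-SVP to M06-2X/def2-TZVP//B3LYP-D3(BJ)/def2-SVP, in electronic energy in the gas phase, lowers the barrier, counted from the minimum at the reactant end of the path, by 1.9 kcal/mol. Beside it the calculation places a reaction energy of -51.5 kcal/mol in electronic energy between the minima at the two ends of the path at M06-2X/def2-TZVP//B3LYP-D3(BJ)/def2-SVP in the gas phase.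

And a third functional? The calculation gives a barrier of 13.8 kcal/mol in electronic energy above the minimum at the reactant end of the path at ωB97M-V/def2-TZVP//B3LYP-D3(BJ)/def2-SVP in the gas phase. Here going from B3LYP-D3(BJ)/def2-SVP to ωB97M-V/def2-TZVP//B3LYP-D3(BJ)/def2-SVP, in electronic energy in the gas phase, lowers the barrier, counted from the minimum at the reactant end of the path, by 3.2 kcal/mol. For the two ends of the path the calculation gives a reaction energy of -54.1 kcal/mol in electronic energy between the minima at the two ends of the path at ωB97M-V/def2-TZVP//B3LYP-D3(BJ)/def2-SVP in the gas phase.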